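Question: how high is the barrier of the step below, and which numbers can stand for it?

In the reactant `[CH2:4]=[CH:11][CH2:7][O:6][c:2]1[cH:9][cH:1][cH:10]cc1C(=O)CC`, the oxygen O6 sits on the ring carbon C2 and carries the allyl chain C7, C11, C4, with C4 as its terminal alkene carbon. One ring neighbour of C2 is C9, which bears a hydrogen; the other ring neighbour bears the propanoyl group. The step as drawn is `CCC(=O)c1c[cH:10][cH:1][cH:9][c:2]1[O:6][CH2:7][CH:11]=[CH2:4]>>CCC(=O)C1=C[CH:10]=[CH:1][C@H:9]([CH2:4][CH:11]=[CH2:7])[C:2]1=[O:6]`.

The step drawn here, read from left to right, is a Claisen-type [3,3]-sigmatropic rearrangement of an allyl vinyl or allyl aryl ether, sulfide or amine.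

C9-C4 forms and O6-C7 breaks. C2-O6 rises to a double bond, C7-C11 rises to a double bond and C11-C4 drops to a single bond. Six atoms, O6, C7, C11, C4, C9 and C2, form the ring of the transition state, a chair. In the product C9 is tetrahedral and C2 is a ketone carbon.

From the structures one would expect the lost aromatic character of the ring to be the main cost of the step. The forecaster reasoned that the acyl group would pull electron density away from O6 and lower the barrier a little. It judged the barrier from that cost and that pull. The forecaster expected conjugation of the new ketone with the ring double bonds and the propanoyl group to repay part of the cost. The reaction should therefore end modestly downhill.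

An energy needs a convention before it can be quoted: energies are given in electronic energy at ωB97M-V/def2-TZVP//B3LYP-D3(BJ)/def2-SVP in the gas phase and a barrier is counted from the reactant at its lowest located minimum, unless something else is named. Bare electronic energy is the starting kind, and the calculation gives a barrier of 38.2 kcal/mol above the reactant at its lowest located minimum, in electronic energy at ωB97M-V/def2-TZVP//B3LYP-D3(BJ)/def2-SVP in the gas phase. The blind forecast of 32.0 kcal/mol for the barrier in electronic energy above the reactant at its lowest located minimum at ωB97M-V/def2-TZVP//B3LYP-D3(BJ)/def2-SVP in the gas phase came out 6.2 kcal/mol too low.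

The same saddle point can be quoted in other kinds of energy. With zero-point energy the figure is a barrier of 36.6 kcal/mol above the reactant at its lowest located minimum, in electronic energy with zero-point energy at ωB97M-V/def2-TZVP//B3LYP-D3(BJ)/def2-SVP in the gas phase. Enthalpy brings a barrier of 36.3 kcal/mol above the reactant at its lowest located minimum, in enthalpy at ωB97M-V/def2-TZVP//B3LYP-D3(BJ)/def2-SVP in the gas phase. Harmonic free energy comes to a barrier of 37.8 kcal/mol above the reactant at its lowest located minimum, in free energy (harmonic, 1 atm) at ωB97M-V/def2-TZVP//B3LYP-D3(BJ)/def2-SVP in the gas phase.

The treatment of low modes after Grimme gives each vibration an entropy between that of a harmonic oscillator and that of a free rotor, the closer to the rotor the softer the vibration, while zero-point energy and enthalpy stay harmonic. This treatment yields a barrier of 37.3 kcal/mol above the reactant at its lowest located minimum, in free energy (low modes after Grimme, 1 atm) at ωB97M-V/def2-TZVP//B3LYP-D3(BJ)/def2-SVP in the gas phase.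

The standard state is the remaining choice, here moved to a concentration scale. Harmonic free energy on that scale stands at a barrier of 37.8 kcal/mol above the reactant at its lowest located minimum, in free energy (harmonic, 1 M) at ωB97M-V/def2-TZVP//B3LYP-D3(BJ)/def2-SVP in the gas phase. The low-mode form on that scale stands at a barrier of 37.3 kcal/mol above the reactant at its lowest located minimum, in free energy (low modes after Grimme, 1 M) at ωB97M-V/def2-TZVP//B3LYP-D3(BJ)/def2-SVP in the gas phase.

Now for where the step leads. As to its end point, the blind forecast of -4.0 kcal/mol for the reaction energy in electronic energy between the reactant and the product, each at its lowest located minimum at ωB97M-V/def2-TZVP//B3LYP-D3(BJ)/def2-SVP in the gas phase came out 11.7 kcal/mol too low. The step ends with a 7.7 kcal/mol reaction energy between the reactant and the product, each at its lowest located minimum, in electronic energy at ωB97M-V/def2-TZVP//B3LYP-D3(BJ)/def2-SVP in the gas phase. The path yields an 8.5 kcal/mol reaction energy between the minima at the two ends of the path, in electronic energy at ωB97M-V/def2-TZVP//B3LYP-D3(BJ)/def2-SVP in the gas phase. Its two end minima show a 10.5 kcal/mol reaction energy between the minima at the two ends of the path, in electronic energy at B3LYP-D3(BJ)/def2-SVP in the gas phase.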